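Look with me at the left side of `C[S@@+:1]([CH2-:9])[CH2:8][CH2:6]c1cccc(C#N)c1>>C[S:1][CH3:9].N#Cc1cccc([CH:6]=[CH2:8])c1`: on the positively charged sulfur S1 sit a methyl group, the negatively charged methylene carbon C9 and the methylene carbon C8, and next to C8 stands C6, which carries an aryl ring with a cyano group in the meta position.

The step drawn here, read from left to right, is an alpha',beta elimination of a free sulfonium ylide over five centres, the ylide carbon taking the beta hydrogen, giving an alkene and a sulfide.

Which atoms carry the change? C6 holds two hydrogens, and the one for you to watch is H6. Where does it go? H6 passes from C6 to C9: the C6-H6 bond breaks and the new H6-C9 bond forms. What happens at sulfur? The C8-S1 bond breaks, and C6-C8 rises to a double bond. That gives you the alkene `[CH2:8]=[CH:6]c1cccc(C#N)c1`, with the aryl ring on C6 and only hydrogens on C8. C9 now bears three hydrogens and has become a methyl group of the sulfide `C[S:1][CH3:9]`, in which the formal charges on S1 and C9 are gone. And the saddle point? There the reacting atoms form a ring of five atoms: H6, C9, S1, C8 and C6.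

Every structure stays as optimised in the gas phase; a solvent model changes the energy alone; one level serves throughout, B3LYP-D3(BJ)/def2-SVP, and the energies are electronic; every barrier is taken from the reactant at its lowest located minimum.

In the gas phase this step's barrier is 8.7 kcal/mol; in a conductor-like polarizable continuum model of acetonitrile it is 9.6 kcal/mol; the shift with the change of medium is +0.9 kcal/mol.

Looking at all 62 counted steps of this class, the median shift of the barrier is +1.2 kcal/mol; eight of ten lie between +0.3 kcal/mol and +2.2 kcal/mol; this step, itself counted, lies within that span.

If a further step of this class is in question, to get the barrier in the conductor-like model of acetonitrile, add 1.2 kcal/mol to the one in the gas phase; the margin on that is 1.0 kcal/mol, the farthest that the span runs from its median; what the margin covers is the shift's spread among the counted steps, not a model's error; at 1.0 kcal/mol the margin is over half of the median's 1.2 kcal/mol: the rule says which way the barrier shifts rather than how far.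

Worked through for this step, 8.7 kcal/mol plus 1.2 kcal/mol equals 9.9 kcal/mol, while the conductor-like model of acetonitrile gives 9.6 kcal/mol, and that leaves 0.3 kcal/mol, inside the margin; with nothing added the gap would be 0.9 kcal/mol. On the same geometries the more reliable ωB97M-V/def2-TZVP gives this step a gas-phase barrier of 16.5 kcal/mol.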